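`CC(=O)/[CH:2]=[N+:9](/C)[CH2-:3].O=C[CH:1]=[CH2:7]`

Two bonds have to be made here, C2-C1 and C3-C7, and none is drawn as broken: `CC(=O)/[CH:2]=[N+:9](/C)[CH2-:3].O=C[CH:1]=[CH2:7]>>CC(=O)[C@@H:2]1[N:9](C)[CH2:3][CH2:7][C@H:1]1C=O`. The step drawn here, read from left to right, is a 1,3-dipolar cycloaddition of an azomethine ylide to an alkene. On the left stands the azomethine ylide `CC(=O)/[CH:2]=[N+:9](/C)[CH2-:3]`. C2 carries the acetyl group and one hydrogen and is doubly bonded to N9, which bears the formal positive charge and a methyl group. C3 is a methylene end with the formal negative charge, singly bonded to N9. Its partner is the alkene `O=C[CH:1]=[CH2:7]`, in which C1 carries the formyl group and is doubly bonded to the methylene end C7. C1-C7 drops to a single bond.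

The product `CC(=O)[C@H:2]1[C@H:1](C=O)[CH2:7][CH2:3][N:9]1C` holds a ring of five atoms, one nitrogen and four carbons. In it N9 is neutral, with three single bonds, to C2, C3 and the methyl carbon. The acetyl group stays on C2 and the formyl group on C1, and these two carbons are neighbours in the ring. Two matters stay open: the place of the transition state on the path, and the sequence of the two new bonds.

The setting, unless another is named: electronic energy, B3LYP-D3(BJ)/def2-SVP, the gas phase, with a barrier measured from the complex of the two partners. Throughout, by bond order is meant the Wiberg bond order in the IAO basis.

Where on the path does the transition state lie? The transition state comes at 20% of the stretch of the path in which the bonds change. Look to C2 and C1, then to C3 and C7: the point at 20% of the stretch of the path in which the bonds change has an electronic energy at B3LYP-D3(BJ)/def2-SVP in the gas phase of 1.8 kcal/mol above the complex of the two partners, with 2.72 Å for C2-C1 (bond order 0.11), 2.28 Å for C3-C7 (0.32).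

How high is the barrier? The calculation gives a barrier of 1.8 kcal/mol at B3LYP-D3(BJ)/def2-SVP in the gas phase, in electronic energy, above the complex of the two partners. Beside it stands a barrier of 3.9 kcal/mol at ωB97M-V/def2-TZVP//B3LYP-D3(BJ)/def2-SVP in the gas phase, in electronic energy, above the complex of the two partners.

How far have the bond changes come at the transition state? Judged by how far the bond changes have come at the transition state, 18% on average (under 40% early, over 60% late), the transition state is early; the per cent of the stretch says where it lies on the way, which is another measure. Which of the two new bonds has come further there? At the transition state, C2-C1 is less advanced than C3-C7.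

Do C2-C1 and C3-C7 change together or one after the other? Along the path C3-C7 changes before C2-C1. At what points are the two new bonds half changed? C3-C7 is half changed at 33% of the stretch of the path in which the bonds change, and C2-C1 is half changed at 71% of that stretch. Along the path the bonds change in one stage.

The atoms to watch are again C2, C1, C3 and C7: the point at 49% of the stretch of the path in which the bonds change has an electronic energy at B3LYP-D3(BJ)/def2-SVP in the gas phase of 7.3 kcal/mol below the complex of the two partners, with 2.53 Å for C2-C1 (bond order 0.28), 1.77 Å for C3-C7 (0.80). At 49% of that stretch the path is not yet at its end: the energy there lies 28.1 kcal/mol above the minimum at the product end of the path. The step has a -35.4 kcal/mol reaction energy at B3LYP-D3(BJ)/def2-SVP in the gas phase, in electronic energy, between the minima at the two ends of the path. For steps of this kind the more reliable ωB97M-V/def2-TZVP puts the reaction energy about 9 kcal/mol lower than B3LYP-D3(BJ)/def2-SVP does, which would make it about -44 kcal/mol for this step.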